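The methyl member: `C[N:7]=[N+:4]=[N-:1].c1cc([C:2]#[CH:5])ccn1>>C[n:7]1[n:4][n:1][cH:5][c:2]1-c1ccncc1`. The methylsulfonyl member: `CS(=O)(=O)[N:7]=[N+:4]=[N-:1].c1cc([C:2]#[CH:5])ccn1>>CS(=O)(=O)[n:7]1[n:4][n:1][cH:5][c:2]1-c1ccncc1`. One class holds both reactions shown: taken from left to right as drawn, either one is a 1,3-dipolar cycloaddition of an azide to an alkyne.

Same in both reactions: the alkyne partner on the left-hand side, a pyridine ring with a carbon-carbon triple bond on the ring position opposite the ring nitrogen. C2 is the alkyne carbon attached to the pyridine ring, and C5 is the terminal alkyne carbon, carrying one hydrogen. Also on the left-hand side of each reaction stands an azide, an open chain of three nitrogens in the order N7, N4, N1. As drawn, N4 carries a formal plus charge and N1 a formal minus charge.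

The right-hand side of each reaction is a single molecule containing a five-membered ring of three nitrogens and two carbons. Going round it, the atoms are N7, N4, N1, C5 and C2. Two bonds form, N7-C2 and N1-C5, and these close the ring. No atom leaves, and the two formal charges are gone from the drawing. The triple bond C2-C5 is gone as well, with C2 and C5 still joined as neighbours in the ring. The drawn double bond N7-N4 is also gone, and N7 and N4 are likewise joined in the ring.

The one group changed is the group on N7: a methyl group in the methyl member, a methylsulfonyl group, attached through its sulfur, in the methylsulfonyl member. On the left-hand side it sits on the azide end N7, an atom that gains a new bond. On the right-hand side it sits on that same atom, now a ring nitrogen, with C2 as its neighbour in the ring and the pyridine ring on C2.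

Structures are not part of the comparison: reactants and products are those optimised at B3LYP-D3(BJ)/def2-SVP for both levels; right-hand side less left-hand side, taken between the separate, relaxed molecules of the two sides: that is either member's reaction energy; the reaction energies compared are electronic ones, for the gas phase; reaction energies are ranked with their signs, the more negative being the lower, and not ranked at 1.0 kcal/mol or less apart.

The methyl member has a reaction energy of -74.2 kcal/mol at B3LYP-D3(BJ)/def2-SVP, the methylsulfonyl member one of -66.7 kcal/mol, so that the methyl member lies 7.5 kcal/mol lower.

The reaction energies at B3LYP-D3(BJ)/def2-TZVP are -66.3 kcal/mol (the methyl member) and -56.4 kcal/mol (the methylsulfonyl member); the difference comes to 9.9 kcal/mol, and the lower value belongs to the methyl member.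

On paper, the methylsulfonyl member's reaction forwards and the methyl member's backwards add up to an exchange, whose energy is the methylsulfonyl member's reaction energy less the methyl member's.

The shifts from B3LYP-D3(BJ)/def2-SVP to B3LYP-D3(BJ)/def2-TZVP are +7.9 kcal/mol (the methyl member) and +10.3 kcal/mol (the methylsulfonyl member); that takes the difference from +7.5 kcal/mol to +9.9 kcal/mol: a change of 2.4 kcal/mol.

In this class, where 420 pairs of 327 reactions are counted, by size, reaction energies shift by 8.3 kcal/mol in the median and differences change by 0.5 kcal/mol; eight in ten differences change by no more than 0.9 kcal/mol; for the 264 pairs that can be ranked at B3LYP-D3(BJ)/def2-SVP, the ranking at B3LYP-D3(BJ)/def2-TZVP is the same in 236, reversed in none and too close to call in 28; this pair is part of that count.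

If the pair is a new one of this class, the difference at B3LYP-D3(BJ)/def2-TZVP can be put equal to the one at B3LYP-D3(BJ)/def2-SVP, a rule that is off by 0.9 kcal/mol or less eight times out of ten; the ranking is kept in 236 of 264 ranked pairs; the 0.5 kcal/mol of a difference compares with 8.3 kcal/mol for a reaction energy on its own: at least double; whether either level is right in itself, these counts do not say.

This pair: a change of 2.4 kcal/mol in the difference, outside the 0.9 kcal/mol that covers eight pairs in ten; at B3LYP-D3(BJ)/def2-SVP as at B3LYP-D3(BJ)/def2-TZVP, the lower reaction energy belongs to the methyl member.

How often such an estimate holds was counted on some computed cases of the class; for further cases it may hold less often.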